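`c1ccc([C:4]2=[N:7][C@@H:6](c3ccncc3)[CH2:5]2)cc1`

Bonds to track: C5-C6 breaks. C5-C4 rises to a double bond. N7-C6 rises to a double bond. C4-N7 drops to a single bond. This step opens a ring and joins no new pair of atoms.

The starting molecule is a four-membered ring with two aryl substituents. The phenyl group stands on C4, the pyridyl group stands on C6, and C5 is the ring methylene. In the product, C5 is a methylene end on C4, and C6 carries one hydrogen and the pyridyl group. The open chain has a double bond at each end, with C4-N7 as the single bond in the middle.

Both paths change the same four bonds. The fork is in the name of the imine each path gives: the E-imine path ends at `[CH2:5]=[C:4](/[N:7]=[CH:6]/c1ccncc1)c1ccccc1` and the Z-imine path ends at `[CH2:5]=[C:4](/[N:7]=[CH:6]\c1ccncc1)c1ccccc1`. The two reactant drawings differ in the handedness at C6, `c1ccc(C2=N[C@@H](c3ccncc3)C2)cc1` for the E-imine path and `c1ccc(C2=N[C@H](c3ccncc3)C2)cc1` for the Z-imine path. These are mirror images, and the hand drawn is arbitrary: either enantiomer can take either path.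

Open questions for future me: how stretched is C5-C6 at each transition state? How high is each barrier? How do the two ends of the step compare in energy?

One convention for anything on bond change: by bond order is meant the Wiberg bond order in the IAO basis, at B3LYP-D3(BJ)/def2-SVP.

Start with the E-imine path, watching C5-C6. The optimised saddle point shows a C5-C6 distance of 2.11 Å at the E-imine transition state. Now the Z-imine path and the same bond. The optimised structure there has a C5-C6 distance of 2.16 Å at the Z-imine transition state.

On to the heights of these two saddle points. The level is ωB97M-V/def2-TZVP//B3LYP-D3(BJ)/def2-SVP in the gas phase and the energies are given in electronic energy, unless something else is named; a barrier is counted from the reactant at its lowest located minimum. Going from the Z-imine path to the E-imine path lowers the barrier in electronic energy above the reactant at its lowest located minimum at ωB97M-V/def2-TZVP//B3LYP-D3(BJ)/def2-SVP in the gas phase by 6.9 kcal/mol, from 39.4 kcal/mol to 32.5 kcal/mol. For the verdict on the pair, the E-imine path is favoured over the Z-imine path, of the paths computed.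

Now what sets the two transition states apart, one question at a time. How do they compare on the breaking bond? C5-C6 at the Z-imine transition state, 2.16 Å, is longer than that bond at the E-imine transition state, 2.11 Å. Where does each one sit between its reactant and its product? In the calculation, the transition state is central in both paths.

How do the two ends of the step compare? Here the reaction energy in electronic energy between the separate, relaxed molecules of the two sides at ωB97M-V/def2-TZVP//B3LYP-D3(BJ)/def2-SVP in the gas phase on the E-imine path, -1.3 kcal/mol, is lower than that on the Z-imine path, 3.1 kcal/mol.

One line to keep beside the gap, from the geometry calculation: the barrier in electronic energy above the reactant at its lowest located minimum at B3LYP-D3(BJ)/def2-SVP in the gas phase on the E-imine path, 28.2 kcal/mol, is lower than that on the Z-imine path, 34.9 kcal/mol.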